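`C[N:9]=[C:8]=Nc1ccc(Cl)cc1.C[C:5](=[O:6])[OH:2]`

Bonds to make and break here: N9-H2, C8-O6 and O2-H2, all to be read off `C[N:9]=[C:8]=Nc1ccc(Cl)cc1.C[C:5](=[O:6])[OH:2]>>C[NH:9]/[C:8](=N/c1ccc(Cl)cc1)[O:6][C:5](C)=[O:2]`. The step drawn here, read from left to right, is an addition of a carboxylic acid to a carbodiimide over a ring of six, giving the O-acylisourea.

Left side, two molecules. One is the carbodiimide: C8 is its central carbon, N9 carries a methyl group, and the other nitrogen carries a para-chlorophenyl ring. The other is acetic acid: C5 is the carboxyl carbon, O6 its carbonyl oxygen, O2 its hydroxyl oxygen, and H2 the hydrogen on O2. Right side, one molecule, the O-acylisourea, and every atom of both partners ends up in it. No atom on the left carries a formal charge, and none on the right does either.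

The ring named above runs through H2, O2, C5, O6, C8 and N9. O2-H2 breaks, and H2 ends up on N9 as the new N9-H2 bond. The carbonyl oxygen O6 is the atom that reaches the central carbon, through the new C8-O6 bond. N9-C8 drops to a single bond. O6-C5 drops to a single bond as well, and C5-O2 rises to a double bond. O2, which held the hydrogen on the left, is the carbonyl oxygen of the acetyl group on the right, and O6 now bridges C5 and C8.

Geometries, harmonic frequencies and energies are all computed at B3LYP-D3(BJ)/def2-SVP in the gas phase; the class is one in which two molecules become one; both reaction energies are taken between the separate, relaxed molecules of the two sides, the reactant side's energy being taken off the product side's. In electronic energy the reaction energy is -21.4 kcal/mol, with zero-point energy -18.8 kcal/mol: this step's correction comes to +2.6 kcal/mol. Zero-point energy is what vibrations hold even at absolute zero, and the correction is its change from the reactant side to the product side; two molecules end as one, so free motion has turned into further vibrations, and the product side holds more zero-point energy. For the 30,156 computed steps of whatever class in which two molecules become one, the largest with 28 non-hydrogen atoms, the corrections have +4.5 kcal/mol as their median, and four in five of them lie from +3.4 kcal/mol to +5.6 kcal/mol; for a similar step of a class not counted here the rule by the count of molecules says: add 4.5 kcal/mol to its electronic reaction energy; margin 1.1 kcal/mol. That count is mostly of cycloadditions, though, and a whole class of any kind can lie outside its margin. In this class by itself 71 steps are counted: a median correction of +2.7 kcal/mol, with four in five from +2.5 kcal/mol to +3.0 kcal/mol; the step told here stands inside that range. Knowing the class sharpens the estimate: add 2.7 kcal/mol to the electronic reaction energy of a further step to reach the one with zero-point energy, margin 0.3 kcal/mol (how far that range reaches from its median: at least four in five of the counted steps stay within that margin); a margin here is on the correction alone, not on the reaction energy's own accuracy. The rule by the count of molecules, worked on this step, gives -16.9 kcal/mol where the calculation has -18.8 kcal/mol: 1.9 kcal/mol apart, outside that rule's margin of 1.1 kcal/mol. The class's rule yields -21.4 kcal/mol plus 2.7 kcal/mol, that is -18.7 kcal/mol, and leaves 0.1 kcal/mol to the computed -18.8 kcal/mol: inside the class's margin of 0.3 kcal/mol; on this step the class's rule is the closer of the two.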